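In `Br/[CH:1]=[CH:2]/[CH:7]=[CH2:6].O=C[C:3](Br)=[CH2:9]>>O=C[C@@:3]1(Br)[C@@H:1](Br)[CH:2]=[CH:7][CH2:6][CH2:9]1` the bonds that have to be made are C6-C9 and C1-C3. As drawn, from left to right, this step is a Diels-Alder reaction. The diene `[CH2:6]=[CH:7]/[CH:2]=[CH:1]/Br` is a chain of four carbons, C1, C2, C7 and C6, with a bromine and a hydrogen on C1 and a methylene end at C6. The dienophile `[CH2:9]=[C:3](Br)C=O` has its double bond between C3 and C9: C3 carries a bromine and a formyl group, and C9 is a methylene end. C6-C9 forms between the two methylene ends, and C1-C3 forms between the two carbons that carry bromine. C2-C1 drops to a single bond, C6-C7 drops to a single bond, C9-C3 drops to a single bond, and C7-C2 rises to a double bond. The product `O=C[C@:3]1(Br)[CH2:9][CH2:6][CH:7]=[CH:2][C@@H:1]1Br` has a new six-membered ring whose double bond lies between C2 and C7; C3 bears a bromine and the formyl group, and C1 bears the other bromine and a hydrogen. At the saddle point the reacting atoms form a ring of six atoms in an endo arrangement, with formyl as the reference group, and the carbonyl group on C3 is s-cis. The two barriers told here count from the separated molecules; in this class two molecules meet at the saddle point; all at B3LYP-D3(BJ)/def2-SVP in the gas phase, the geometries and harmonic frequencies too. No vibration is ever at rest; what all of them keep at absolute zero is the zero-point energy, and its change enters the barrier. In electronic energy the barrier is 6.6 kcal/mol, with zero-point energy 8.5 kcal/mol: this step's correction comes to +1.9 kcal/mol. 3,922 steps of the class are counted: their median correction is +1.7 kcal/mol, and four of five run from +1.3 kcal/mol to +2.1 kcal/mol; this step's correction lies inside that range. Adding 1.7 kcal/mol to the electronic barrier of each of these steps gave the one with zero-point energy to within 0.4 kcal/mol in at least four cases in five: the margin to keep. This step's own sum, 8.3 kcal/mol, misses the computed 8.5 kcal/mol by 0.2 kcal/mol: inside the margin. This step's electronic barrier is better taken from ωB97M-V/def2-TZVP, which on the same geometries gives 15.0 kcal/mol.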